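What is actually drawn here? Take the step as it stands: `C[N-:3][N+:7]#[C:4]C(F)(F)F.C[C:1]#[C:2]c1c(F)c(F)c(F)c(F)c1F>>C[n:3]1[n:7][c:4](C(F)(F)F)[c:2](-c2c(F)c(F)c(F)c(F)c2F)[c:1]1C` In the first reactant, N3 carries a methyl group and the formal negative charge. N7, with the formal positive charge, stands between N3 and C4, and C4 carries the trifluoromethyl group. In the second reactant, a triple bond joins C1 and C2; C1 carries a methyl group and C2 carries the pentafluorophenyl group. As drawn, from left to right, this step is a 1,3-dipolar cycloaddition of a nitrile imine to an alkyne.

Which bonds does the drawing demand? C4-C2 forms and N3-C1 forms, and the product has N3, N7, C4, C2 and C1 in a ring of five atoms.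

What stands behind any number for this step? A structure has to be found before an energy means anything. The saddle point and the minima on both sides were optimised at B3LYP-D3(BJ)/def2-SVP, and at the saddle point the reacting atoms form a ring of five atoms. Every other level here is a single point on those structures. That leaves questions open. How high is the barrier at the geometry's own level? What does each other level give? How far does each value stand from the starting one?

Unless something else is named, an energy here is an electronic energy at B3LYP-D3(BJ)/def2-SVP in the gas phase and a barrier is counted from the complex of the two partners. This step has a 12.8 kcal/mol barrier above the complex of the two partners, in electronic energy at B3LYP-D3(BJ)/def2-SVP in the gas phase. What comes out with a second basis set? The calculation arrives at a 13.5 kcal/mol barrier above the complex of the two partners, in electronic energy at B3LYP-D3(BJ)/def2-TZVP//B3LYP-D3(BJ)/def2-SVP in the gas phase. And with another functional? Here the step has a 12.6 kcal/mol barrier above the complex of the two partners, in electronic energy at PBE0-D3(BJ)/def2-TZVP//B3LYP-D3(BJ)/def2-SVP in the gas phase. A third functional is tried with two basis sets. One entry is a 14.6 kcal/mol barrier above the complex of the two partners, in electronic energy at M06-2X/6-31G(d)//B3LYP-D3(BJ)/def2-SVP in the gas phase. The other is a 16.4 kcal/mol barrier above the complex of the two partners, in electronic energy at M06-2X/def2-TZVP//B3LYP-D3(BJ)/def2-SVP in the gas phase. What remains to be checked? One last functional, which brings a 14.6 kcal/mol barrier above the complex of the two partners, in electronic energy at ωB97M-V/def2-TZVP//B3LYP-D3(BJ)/def2-SVP in the gas phase.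

How much energy separates the two ends of the path? The starting value is a reaction energy that comes to -106.3 kcal/mol between the minima at the two ends of the path, in electronic energy at B3LYP-D3(BJ)/def2-SVP in the gas phase. The second basis set brings a reaction energy that comes to -99.3 kcal/mol between the minima at the two ends of the path, in electronic energy at B3LYP-D3(BJ)/def2-TZVP//B3LYP-D3(BJ)/def2-SVP in the gas phase. Next comes a reaction energy that comes to -111.7 kcal/mol between the minima at the two ends of the path, in electronic energy at PBE0-D3(BJ)/def2-TZVP//B3LYP-D3(BJ)/def2-SVP in the gas phase. Then come a reaction energy that comes to -115.0 kcal/mol between the minima at the two ends of the path, in electronic energy at M06-2X/6-31G(d)//B3LYP-D3(BJ)/def2-SVP in the gas phase and a reaction energy that comes to -107.9 kcal/mol between the minima at the two ends of the path, in electronic energy at M06-2X/def2-TZVP//B3LYP-D3(BJ)/def2-SVP in the gas phase. The remaining value is a reaction energy that comes to -111.4 kcal/mol between the minima at the two ends of the path, in electronic energy at ωB97M-V/def2-TZVP//B3LYP-D3(BJ)/def2-SVP in the gas phase.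

A list of barriers still leaves the distances to be stated, so each must be asked for in turn. What separates the starting barrier from the one with the second basis set? Here, from B3LYP-D3(BJ)/def2-SVP to B3LYP-D3(BJ)/def2-TZVP//B3LYP-D3(BJ)/def2-SVP the barrier, counted from the complex of the two partners, moves by 0.7 kcal/mol: the two values count as about the same; both barriers are in electronic energy in the gas phase. And for the next functional? In this case, from B3LYP-D3(BJ)/def2-SVP to PBE0-D3(BJ)/def2-TZVP//B3LYP-D3(BJ)/def2-SVP the barrier, counted from the complex of the two partners, moves by 0.2 kcal/mol: the two values count as about the same; both barriers are in electronic energy in the gas phase. For the pair that shares a functional, from B3LYP-D3(BJ)/def2-SVP to M06-2X/6-31G(d)//B3LYP-D3(BJ)/def2-SVP the barrier, counted from the complex of the two partners, rises by 1.8 kcal/mol; both barriers are in electronic energy in the gas phase. With the other basis set of that pair, from B3LYP-D3(BJ)/def2-SVP to M06-2X/def2-TZVP//B3LYP-D3(BJ)/def2-SVP the barrier, counted from the complex of the two partners, rises by 3.6 kcal/mol; both barriers are in electronic energy in the gas phase. Finally, from B3LYP-D3(BJ)/def2-SVP to ωB97M-V/def2-TZVP//B3LYP-D3(BJ)/def2-SVP the barrier, counted from the complex of the two partners, rises by 1.8 kcal/mol; both barriers are in electronic energy in the gas phase.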